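`c1ccc([C:2]2=[CH:3]CC[CH:7]=[CH:9]2)cc1.N#C[C:5]#[CH:8]`

The ring of reacting atoms at the saddle point has six members, C3, C2, C9, C7, C5 and C8, and the reaction that closes it is `c1ccc([C:2]2=[CH:3]CC[CH:7]=[CH:9]2)cc1.N#C[C:5]#[CH:8]>>N#C[C:5]1=[CH:8][C@@H:3]2CC[C@H:7]1[CH:9]=[C:2]2c1ccccc1`. As drawn, from left to right, this step is a Diels-Alder reaction with an alkyne as the dienophile.

Reading the drawing, two bonds form, C7-C5 and C3-C8. Within the cyclic partner, C2-C3 and C7-C9 drop to single bonds and C9-C2 rises to a double bond. In the open partner, the triple bond C5-C8 drops to a double bond. The phenyl group stays on C2 and the cyano group stays on C5. The saddle point and the minima on both sides were optimised at B3LYP-D3(BJ)/def2-SVP, and every other level is a single point on those geometries. How high is the barrier at that level? What does going to each of the other levels do to it? And what energy does each level assign to the whole step?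

The setting, unless another is named: electronic energy, B3LYP-D3(BJ)/def2-SVP, the gas phase; a barrier is measured from the separated molecules.

Begin with the basis set, keeping the dispersion term in place. With B3LYP-D3(BJ)/def2-SVP as the reference, B3LYP-D3(BJ)/6-31G(d)//B3LYP-D3(BJ)/def2-SVP gives a barrier, counted from the separated molecules, that is 1.3 kcal/mol lower, in electronic energy in the gas phase. The second change of basis set is of the same kind. With B3LYP-D3(BJ)/def2-SVP as the reference, B3LYP-D3(BJ)/def2-TZVP//B3LYP-D3(BJ)/def2-SVP gives a barrier, counted from the separated molecules, that is 2.7 kcal/mol higher, in electronic energy in the gas phase. Next comes the dispersion term itself. At B3LYP-D3(BJ)/def2-SVP, in electronic energy, the D3(BJ) dispersion term lowers the barrier, counted from the separated molecules, by 8.7 kcal/mol. Two levels remain, one of them built on another functional. With B3LYP-D3(BJ)/def2-SVP as the reference, B3LYP/6-31G(d)//B3LYP-D3(BJ)/def2-SVP gives a barrier, counted from the separated molecules, that is 7.4 kcal/mol higher, in electronic energy in the gas phase. With B3LYP-D3(BJ)/def2-SVP as the reference, M06-2X/6-31G(d)//B3LYP-D3(BJ)/def2-SVP gives a barrier, counted from the separated molecules, that is 4.6 kcal/mol higher, in electronic energy in the gas phase.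

What, then, are the barriers themselves, taken in the same sequence? The level of the geometry has a 10.6 kcal/mol barrier at B3LYP-D3(BJ)/def2-SVP in the gas phase, in electronic energy, above the separated molecules. The first single point on those geometries carries a 9.3 kcal/mol barrier at B3LYP-D3(BJ)/6-31G(d)//B3LYP-D3(BJ)/def2-SVP in the gas phase, in electronic energy, above the separated molecules. Beside it stands a 13.3 kcal/mol barrier at B3LYP-D3(BJ)/def2-TZVP//B3LYP-D3(BJ)/def2-SVP in the gas phase, in electronic energy, above the separated molecules. Removing the dispersion term from the level of the geometry leaves a 19.3 kcal/mol barrier at B3LYP/def2-SVP//B3LYP-D3(BJ)/def2-SVP in the gas phase, in electronic energy, above the separated molecules. Then comes an 18.0 kcal/mol barrier at B3LYP/6-31G(d)//B3LYP-D3(BJ)/def2-SVP in the gas phase, in electronic energy, above the separated molecules. The series closes with a 15.2 kcal/mol barrier at M06-2X/6-31G(d)//B3LYP-D3(BJ)/def2-SVP in the gas phase, in electronic energy, above the separated molecules.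

Now the whole step, from the two reactants to the bicyclic product, in the same sequence of levels. The level of the geometry assigns it a reaction energy of -56.3 kcal/mol at B3LYP-D3(BJ)/def2-SVP in the gas phase, in electronic energy, between the separate, relaxed molecules of the two sides. The first single point assigns a reaction energy of -57.2 kcal/mol at B3LYP-D3(BJ)/6-31G(d)//B3LYP-D3(BJ)/def2-SVP in the gas phase, in electronic energy, between the separate, relaxed molecules of the two sides. The calculation continues with a reaction energy of -50.2 kcal/mol at B3LYP-D3(BJ)/def2-TZVP//B3LYP-D3(BJ)/def2-SVP in the gas phase, in electronic energy, between the separate, relaxed molecules of the two sides. With the dispersion term removed, the entry is a reaction energy of -48.0 kcal/mol at B3LYP/def2-SVP//B3LYP-D3(BJ)/def2-SVP in the gas phase, in electronic energy, between the separate, relaxed molecules of the two sides. Then comes a reaction energy of -48.9 kcal/mol at B3LYP/6-31G(d)//B3LYP-D3(BJ)/def2-SVP in the gas phase, in electronic energy, between the separate, relaxed molecules of the two sides. The remaining level assigns a reaction energy of -59.3 kcal/mol at M06-2X/6-31G(d)//B3LYP-D3(BJ)/def2-SVP in the gas phase, in electronic energy, between the separate, relaxed molecules of the two sides.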